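Which bonds have to be made and which broken? Read them off the reaction as drawn: `C/[CH:7]=[CH:4]/[CH:1]=[CH:9]\[C:2](Cc1ccccc1)=[C:3]=O>>C[C@H:7]1[CH:4]=[CH:1][CH:9]=[C:2](Cc2ccccc2)[C:3]1=O`. As drawn, from left to right, this step is a six-electron ring closure of a dienylketene to a cyclohexa-2,4-dienone.

One bond forms, C3-C7, and five others change their order while their atoms stay joined. What is the reactant, then? It is an open chain, and you can follow it from the methyl end. C7 bears the methyl group and one hydrogen, and it is double-bonded to C4. C4 is singly bonded to C1, C1 is double-bonded to C9, and C9 is singly bonded to C2. C4, C1 and C9 each bear one hydrogen. C2 bears the benzyl group and is double-bonded to C3, and C3 is double-bonded to oxygen: this is the ketene end.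

How are the double bonds drawn? The C7-C4 double bond is trans, with the methyl group and C1 on opposite sides. The C9-C1 double bond is cis, with C4 and C2 on the same side.

Now take the changes along the chain. C4-C7 drops to a single bond. C1-C4 rises to a double bond. C9-C1 drops to a single bond. C2-C9 rises to a double bond. C3-C2 drops to a single bond.

What is new in the product, `C[C@H:7]1[CH:4]=[CH:1][CH:9]=[C:2](Cc2ccccc2)[C:3]1=O`? It has a new six-membered ring, closed by the new bond C3-C7. C3 is now a ring ketone carbon, C7 a stereocentre bearing the methyl group and one hydrogen, and C2 a ring alkene carbon bearing the benzyl group.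

The geometries come from B3LYP-D3(BJ)/def2-SVP; the barriers, electronic energies in the gas phase, count from the minimum at the reactant end of the path. This step's barrier is 5.4 kcal/mol at B3LYP-D3(BJ)/def2-SVP and 9.2 kcal/mol at ωB97M-V/def2-TZVP: it moves by +3.8 kcal/mol. Its class, 44 steps computed alike, has a median of +3.8 kcal/mol for that change, with eight of ten from +3.3 kcal/mol to +3.9 kcal/mol: this step lies inside that span. In eight of ten or more of these steps the class's median, added to the barrier at B3LYP-D3(BJ)/def2-SVP, gave the barrier at ωB97M-V/def2-TZVP to within 0.5 kcal/mol: on a next step of the class computed alike allow for that much. For this step the sum is 9.2 kcal/mol and the barrier at ωB97M-V/def2-TZVP 9.2 kcal/mol: 0.0 kcal/mol apart, within the allowance.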